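Take nothing on trust, and start with the atoms at the reactant end of the path. Two molecules stand there, `C/N=[N+](\C)[N-]c1cccc(F)c1` and `C#C`, and the step with its labels is `C/[N:2]=[N+:5](\C)[N-:6]c1cccc(F)c1.[CH:3]#[CH:8]>>C[N:2]1[N:5](C)[N:6](c2cccc(F)c2)[CH:8]=[CH:3]1`. The step drawn here, read from left to right, is a 1,3-dipolar cycloaddition of an azimine to an alkyne.

Check the drawing atom by atom. Three nitrogens make the chain of the azimine, with N5 in the middle between N2 and N6. N2 carries a methyl group and is joined to N5 by a double bond. N5 carries the second methyl group and a formal positive charge. N6 carries a formal negative charge and the phenyl ring, and that ring has one fluorine atom on it. In the alkyne, C3 and C8 share a triple bond, and each has one hydrogen.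

Now the other side of the arrow. N2 is bonded to C3 and N6 to C8, so a ring of five atoms closes: N2, N5, N6, C8, C3. Two bonds form, N2-C3 and N6-C8. N2-N5 drops to a single bond. C3 and C8 share a double bond in the drawn product, each methyl group stays on its nitrogen, the phenyl ring stays on N6, and no formal charge remains on N5 or N6. The drawing names the atoms that join, and there it stops: it holds no height, no distance and no timing.

Those take numbers, and numbers need their terms: what follows is electronic energy at B3LYP-D3(BJ)/def2-SVP in the gas phase wherever nothing else is named, with each barrier counted from the complex of the two partners. Bond orders need theirs too: the bond orders are of Wiberg's kind, in the IAO basis.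

How far does N2 stand from C3 here, and N6 from C8? At 3% of the stretch of the path in which the bonds change the electronic energy at B3LYP-D3(BJ)/def2-SVP in the gas phase is 8.3 kcal/mol above the complex of the two partners, with N2-C3 at 2.48 Å (bond order 0.08), N6-C8 at 2.62 Å (0.06).

Where does the transition state lie? The transition state comes at 40% of the stretch of the path in which the bonds change.

How high is it? The calculation finds a barrier of 17.5 kcal/mol in electronic energy above the complex of the two partners at B3LYP-D3(BJ)/def2-SVP in the gas phase. Trust one number? Set a second beside it: a barrier of 19.8 kcal/mol in electronic energy above the complex of the two partners at ωB97M-V/def2-TZVP//B3LYP-D3(BJ)/def2-SVP in the gas phase.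

Early or late, judged by the bonds? Judged by how far the bond changes have come, the transition state is early.

How many stages does the path have? The path has a single stage.

And N2-C3 against N6-C8: do the two change together or one after the other? N2-C3 reaches half of its change at 50% of the stretch of the path in which the bonds change, and N6-C8 reaches half of its change at 56% of that stretch.

Past the transition state, what lengths and bond orders do N2-C3 and N6-C8 show? At 98% of the stretch of the path in which the bonds change the electronic energy at B3LYP-D3(BJ)/def2-SVP in the gas phase is 35.4 kcal/mol below the complex of the two partners, with N2-C3 at 1.42 Å (bond order 1.09), N6-C8 at 1.57 Å (0.93). At 98% of that stretch the path is not yet at its end: the energy there lies 10.4 kcal/mol above the minimum at the product end of the path. Over the step, the calculation gives a -45.8 kcal/mol reaction energy in electronic energy between the minima at the two ends of the path at B3LYP-D3(BJ)/def2-SVP in the gas phase.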